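The question is what the step `C[C:6](N)([N:8]=O)[CH2:9][CH3:3]>>C[C:6](N)=[CH2:9].O=[N:8][CH3:3]` does to its bonds and where its barrier stands among those of its class. C3-N8 has to be made, and C9-C3 and C6-N8 have to be broken. In this step a carbon-nitrogen bond forms, a carbon-carbon bond breaks, a carbon-nitrogen bond breaks and a carbon-carbon single bond becomes a double bond; the steps of its class, steps that start from one molecule, taken from two public data sets and computed anew, all share this pattern of bonds between the same elements. The class takes in which changing bonds share an atom and leaves out all else in a structure; in size the members go up to 10 non-hydrogen atoms. The reactant `[CH3:3][CH2:9][C:6](C)(N)[N:8]=O` is one neutral molecule, an open butane chain that carries an amino group and a nitroso group on the same carbon, C6. That carbon has four neighbours other than hydrogen: a methyl group, the amino nitrogen, the nitroso nitrogen N8 and the methylene carbon C9. C9 carries two hydrogens and links C6 to the terminal methyl carbon C3. N8 is double-bonded to the oxygen of the nitroso group. At the saddle point the reacting atoms C3, N8, C6 and C9 form a ring of four atoms, whose sides are C6-N8, C6-C9 and C9-C3 from the reactant and the new C3-N8. Two neutral molecules come out. C6-C9 rises to a double bond in the enamine `[CH2:9]=[C:6](C)N`, where C9 is now a terminal methylene, and C3 is now the methyl group on N8 of nitrosomethane `CN=O`. Counted from the minimum at the reactant end of the path: electronic energies, gas phase, geometries from B3LYP-D3(BJ)/def2-SVP throughout. Between B3LYP-D3(BJ)/def2-SVP and ωB97M-V/def2-TZVP this step's barrier moves by +9.8 kcal/mol: from 66.1 kcal/mol to 75.9 kcal/mol. That move has a median of +3.8 kcal/mol in its class (419 steps computed alike) and runs from +0.7 kcal/mol to +7.7 kcal/mol in eight of ten: this step lies over the upper end of that span. Here the allowance outweighs the class's median move, +3.8 kcal/mol; take the barrier at B3LYP-D3(BJ)/def2-SVP of a next step computed alike and add the median of its class; the barrier at ωB97M-V/def2-TZVP should lie within 3.9 kcal/mol of that: of the steps counted, eight of ten or more bear that out. With nothing added this step's barrier at B3LYP-D3(BJ)/def2-SVP lies 9.8 kcal/mol from the one at ωB97M-V/def2-TZVP; the class's median brings it to 69.9 kcal/mol, which is 6.0 kcal/mol off: outside the allowance. This step belongs to the 419 steps counted.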